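The drawing `C(F)(F)([F:8])[c:9]1ccc[cH:6][c:2]1-[n:5]1[c:4](nc([cH:10]1)/C=C1/NC(=C(C(=O)OCC)C1=O)C)[CH3:7]` contains an ethyl ester, whose carbonyl carbon sits on a five-membered ring. Going round that ring, the ester-bearing carbon is doubly bonded to a carbon with a methyl group, which leads to a ring nitrogen with its hydrogen, then to a carbon with an exocyclic double bond, then to a ketone carbon that closes the ring. The exocyclic bond runs to a methine carbon, and this carbon is attached to an imidazole carbon lying between C10 and the unlabelled ring nitrogen. The imidazole continues through that nitrogen to C4 and on to N5, and N5 carries the benzene ring through C2. That N5-C2 bond is the moving part. What happens here is a rotation around the bond linking two aromatic rings, through the plane. Around N5-C2, C9 bears a trifluoromethyl group, C6 bears a hydrogen, C4 bears a methyl group and C10 bears a hydrogen. Going through the plane brings C4 past C6 and C10 past C9. Behind both geometries and energies stands OrbMol v2, which is a neural network potential.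

The forecaster began by weighing the groups beside the moving bond and found one side much heavier than the other. For the start, it reasoned that the methyl and the trifluoromethyl group both wanted to avoid the opposing ring and that conjugation across a nitrogen-aryl link was weak, which pointed to rings standing almost perpendicular, leaning a little as the two large groups moved apart. It judged this flat passage the easier of the available two, as each large group met a hydrogen: H7 crowded H6, while F8 and its neighbours pressed on H10, with a weak attraction between fluorine and that fairly acidic hydrogen offering some relief. The outward splay of a five-membered ring made these contacts look much milder than in a comparable biaryl of six-membered rings. It pictured the saddle point easing its load by bending the N5-C2 bond, opening angles, leaving true planarity and turning the trifluoromethyl group to a staggered position. Lost conjugation counted for little, and the forecaster settled on a moderate barrier.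

The potential approximates ωB97M-V with def2-TZVPD. The calculation follows the moving bond through the whole turn. The twist about N5-C2 is about 85° before the turn, 0° at the saddle point and about 85° after the turn. For the twist at the start the forecast stood at 78°, about 7° too narrow. Barriers start from the first minimum, in gas-phase electronic energy. The path passes through a saddle point 15.7 kcal/mol above the start. The path was followed from a single initial conformer. The end lies at 0.1 kcal/mol against the start, which counts as level. The two ring edges meet their partners at the top of the path. At the transition state, where C4 meets C6, H7···H6 is down to 1.95 Å. Where C10 passes C9, the nearest approach is H10···F8 at 2.11 Å. The geometry around the moving bond completes the picture. At the saddle point the torsion angle C4-N5-C2-C9 comes to 180°. At the saddle point N5-C2 comes to 1.44 Å; it is 1.43 Å before the turn and 1.43 Å after the turn. At the saddle point the angle N5-C2-C9 comes to 126°; it is 121° before the turn and 121° after the turn. The last verdict concerns the energy. On the barrier the forecaster gave 11.5 kcal/mol, which is 4.2 kcal/mol too low. Only this passage was computed, not the one that brings C4 past C9.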